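We begin at the reactant end of the path, with both molecules as drawn: `O=[S:2]1CCC1.C1CC1[C:1](=[O:5])[O:6][OH:4]>>O=[S:2]1(=[O:4])CCC1.C1CC1[C:1]([OH:5])=[O:6]`.

On the left stand two molecules. One is a four-membered ring of one sulfur and three carbons. S2 is that sulfur, and it carries one oxygen. The other molecule carries a three-membered carbon ring. That ring hangs on C1, and C1 holds O5 by a double bond and O6 by a single bond. O6 is joined to O4, and O4 carries H4.

On the right of the arrow, S2 holds a second oxygen, O4, and the former H4 sits on O5. Reading across, we can count what must happen. Two bonds form: S2-O4 and H4-O5. Two break: O4-H4 and O4-O6. In the drawing, C1-O5 drops to a single bond and O6-C1 rises to a double bond. So the oxygen that reaches S2 is the one holding H4 on the left, and H4 has to pass from O4 to O5 in the same step.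

The step drawn here, read from left to right, is an oxidation of a sulfoxide to a sulfone by a peracid. The barrier is computed for the neutral sulfoxide and the neutral peracid in the gas phase, so it gives no rate, and this step alone does not show how a sulfoxide compares with its sulfide.

Let us agree on how we read the values. Unless the sentence names something else, read every energy as electronic energy at B3LYP-D3(BJ)/def2-SVP in the gas phase and every barrier as measured from the complex of the two partners. Also, bond orders are Wiberg bond orders in the IAO basis.

Now we look at S2, O4 and O6 on the board. 5% into the stretch of the path in which the bonds change, the electronic energy at B3LYP-D3(BJ)/def2-SVP in the gas phase stands at 7.4 kcal/mol above the complex of the two partners; S2-O4 is 2.41 Å long (bond order 0.09), H4-O5 is 1.74 Å long (0.10), O4-H4 is 0.99 Å long (0.75), O4-O6 is 1.49 Å long (0.89).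

Where does the transition state lie? The transition state is reached at 40% of the stretch of the path in which the bonds change.

How high is it? The climb comes out as a barrier of 14.2 kcal/mol above the complex of the two partners, in electronic energy at B3LYP-D3(BJ)/def2-SVP in the gas phase. Beside it stands a barrier of 23.6 kcal/mol above the complex of the two partners, in electronic energy at ωB97M-V/def2-TZVP//B3LYP-D3(BJ)/def2-SVP in the gas phase.

How far have the forming and breaking bonds come at that saddle point? The four forming and breaking bonds have made 25% of their change in bond order at the transition state, on average: by that measure (under 40% early, over 60% late) it is early; where it lies on the way, in per cent of the stretch, is another measure.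

Which has come further there, O4-O6 or S2-O4? At the transition state, O4-O6 is further along than S2-O4.

And how does S2-O4 stand against O4-H4? At the transition state, S2-O4 is further along than O4-H4.

Do the bonds change together or one after the other? Along the path S2-O4 lags behind O4-O6, and along the path H4-O5 lags behind S2-O4.

What about the two bonds to H4? Along the path H4-O5 and O4-H4 change together. The path has a single stage.

Next we turn to H4 and its two oxygens, O4 and O5. 76% into the stretch of the path in which the bonds change, the electronic energy at B3LYP-D3(BJ)/def2-SVP in the gas phase stands at 4.0 kcal/mol above the complex of the two partners; S2-O4 is 1.77 Å long (bond order 0.73), H4-O5 is 1.49 Å long (0.27), O4-H4 is 1.10 Å long (0.58), O4-O6 is 2.16 Å long (0.14).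

At 76% of that stretch the path is not yet at its end: the energy there lies 65.0 kcal/mol above the minimum at the product end of the path. The calculation gives a reaction energy of -61.0 kcal/mol between the minima at the two ends of the path, in electronic energy at B3LYP-D3(BJ)/def2-SVP in the gas phase. A basis as small as def2-SVP describes oxidised sulfur poorly. B3LYP-D3(BJ)/def2-SVP puts this step's reaction energy too high: on the same geometries ωB97M-V/def2-TZVP gives -76.5 kcal/mol.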